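Notes to self on the hydroxymethylaziridine plus methanimine step. What the forecaster could see: the two reactants `O[CH2:9][CH:8]1N[CH2:4]1` and `[NH:7]=[CH2:3]`, the product `O/[CH:9]=[CH:8]\N[CH2:4][CH2:3][NH2:7]`, the list of bonds that change, and the level and medium that were asked about. What it could not see: any geometry of the saddle point, any energy, any bond order.

What anyone can read off the drawings. C4 and C8 are the two carbons of the three-membered ring, with the ring nitrogen between them. C9 hangs on C8 and carries the hydroxyl group and H9. In the product C4-C8 is broken, and the ring is gone. C4-C3 forms, which ties the old ring methylene to the imine carbon. C9-H9 breaks and N7-H9 forms, and H9 stands on the imine nitrogen in the product. C9-C8 rises to a double bond, and C3-N7 drops to a single bond. The six atoms H9, C9, C8, C4, C3 and N7 make up the ring of the transition state.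

Now the forecaster's reasoning. The forecaster pictured the step as an ene-like group transfer in which the ring bond would play the part of a double bond. It reasoned that opening the three-membered ring should make the carbon-carbon cleavage cheaper. It thought that the hydroxyl group on C9 would weaken the bond to H9 and would stabilise the developing double bond. It reasoned that the ring nitrogen could donate into the new enamine. The forecaster judged the imine to be a small and fairly electrophilic acceptor. Against all that, the forecaster held that giving up a carbon-carbon bond and a carbon-hydrogen bond at once should still be costly, and it expected a barrier above that of ordinary ene reactions of alkenes. For the geometry, the forecaster expected the new carbon-carbon bond to be only partly made at the saddle point. It expected H9 to sit about equally shared between C9 and N7. For the position, the forecaster argued that the driving force would be offset by synchronous making and breaking in the six-centre array, so it guessed a central transition state.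

Then the calculation, geometry before energies. The saddle point shows lengths of 2.27 Å for C4-C3 and 1.18 Å for N7-H9 and 1.81 Å for C4-C8 and 1.52 Å for C9-H9 at the transition state. A note on definitions for what comes next: the bond orders are of Wiberg's kind, in the IAO basis and the charges are IAO charges, at B3LYP-D3(BJ)/def2-SVP on the data set's geometries. The calculation gives C4-C3 with a bond order of 0.37 at the transition state and N7-H9 with a bond order of 0.59. For the two breaking bonds it gives C4-C8 with a bond order of 0.55 and C9-H9 with a bond order of 0.31. On how far the hydrogen transfer has come: C9-H9 has made 68% of its change in bond order, and N7-H9 has made 64% of its change in bond order. On the carbon skeleton: C4-C8 has made 44% of its change in bond order, and C4-C3 has made 38% of its change in bond order. Across the set, the four forming and breaking bonds have made 53% of their change in bond order on average. The hydrogen in the ring carries, by the calculation, a charge of 0.22 e on H9, next to a charge of -0.43 e on N7.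

The convention for the energies, said once: the level is B3LYP-D3/TZVP in the gas phase and the energies are given in electronic energy, unless something else is named; a barrier is counted from the separate reactants, each as the data set optimised it on its own. The energies are the RGD1 data set's own, at B3LYP-D3/TZVP; the set assigned the saddle point to this reaction with a trained classifier and reports no path followed from it at a DFT level; bond orders and charges are ours, at B3LYP-D3(BJ)/def2-SVP on the data set's geometries. For the forward direction the calculation gives a barrier of 53.0 kcal/mol in electronic energy at B3LYP-D3/TZVP in the gas phase (above the separate reactants, each as the data set optimised it on its own). Between the two sides it gives a reaction energy of -35.8 kcal/mol in electronic energy at B3LYP-D3/TZVP in the gas phase (between the molecules of the two sides, each as the data set optimised it on its own). For the way back it gives an 88.8 kcal/mol reverse barrier in electronic energy at B3LYP-D3/TZVP in the gas phase (above the product as the data set optimised it on its own).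

Verdicts, item by item. On the barrier: the blind forecast of 38.0 kcal/mol for the barrier in electronic energy at B3LYP-D3/TZVP in the gas phase (above the separate reactants, each as the data set optimised it on its own) came out 15.0 kcal/mol too low. On the new carbon-carbon bond: the blind forecast of 2.10 Å for C4-C3 at the transition state came out 0.17 Å too short. On the hydrogen at nitrogen: the forecast of 1.35 Å for N7-H9 came out 0.17 Å too long. On the position of the saddle point: the blind forecast that the transition state would be central holds: this is a central transition state.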